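Let us start with what is drawn. The reactant is `C[C@@H:2]([OH:5])[CH2:7][C:4]#[CH:6]`. C2 carries a methyl group, the hydroxyl oxygen O5 and the methylene carbon C7. C7 is joined to C4, and C4 is triply bonded to the terminal carbon C6. The hydroxyl hydrogen is H5. The products are `C[CH:2]=[O:5]` and `[CH2:6]=[C:4]=[CH2:7]`, so we can list what must happen. C6-H5 forms. O5-H5 breaks. C2-C7 breaks. C2-O5 rises to a double bond, C7-C4 rises to a double bond, and C4-C6 drops to a double bond. Counting round, H5, O5, C2, C7, C4 and C6 make a ring of six reacting atoms.

What would one expect from the drawing alone? A forecaster who saw only the structures expected all six atoms to reorganise through a single cyclic transition state with no intermediate. The forecaster reasoned that the climb should be costly, since a strong bond to hydrogen and a carbon-carbon bond both have to be given up while the payback from the new pi bonds would arrive only toward the end. It thought the cumulated product would offer no relief, and it expected the methyl group on C2 to help a little with the cleavage. On the sequence, the forecaster argued that C2-C7 should be the weaker and more polarisable of the two breaking bonds, so that its stretching would push density toward C6. The forecaster pictured H5 moving across only once C6 could take it. The forecaster concluded that both cleavages would have to be advanced at the top, so that the transition state should sit toward the product side.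

Now we walk the path, and we need our conventions on the board. For the energies, unless something else is named, an energy here is an electronic energy at B3LYP-D3(BJ)/def2-SVP in the gas phase, and a barrier is counted from the minimum at the reactant end of the path. For the bonds, the bond orders are of Wiberg's kind, in the IAO basis and the charges are IAO charges.

We look at the three sigma bonds on the way up, H5 between its two partners and the link from C2 to C7: at 24% of the stretch of the path in which the bonds change the electronic energy at B3LYP-D3(BJ)/def2-SVP in the gas phase is 21.2 kcal/mol above the minimum at the reactant end of the path, with C6-H5 at 1.76 Å (bond order 0.09), O5-H5 at 0.99 Å (0.76), C2-C7 at 1.82 Å (0.81).

Where does the top of the hill stand? In the calculation, the transition state lies at 55% of the stretch of the path in which the bonds change. Its height comes out as a barrier of 37.9 kcal/mol in electronic energy above the minimum at the reactant end of the path at B3LYP-D3(BJ)/def2-SVP in the gas phase. On the same geometries, the second method gives a barrier of 45.4 kcal/mol in electronic energy above the minimum at the reactant end of the path at ωB97M-V/def2-TZVP//B3LYP-D3(BJ)/def2-SVP in the gas phase. On the height, the blind forecast of 42.0 kcal/mol for the barrier in electronic energy above the minimum at the reactant end of the path at B3LYP-D3(BJ)/def2-SVP in the gas phase came out 4.1 kcal/mol too high. On the location, the blind forecast that the transition state would be late does not hold: judged by how far the bond changes have come, the transition state is central.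

How do the two breaking bonds compare at that point? The calculation finds that at the transition state, C2-C7 and O5-H5 are about equally far along. On the sequence, the blind forecast that C2-C7 would change before O5-H5 along the path stays open: the calculation does not settle it.

Next we look beyond the top, again at where H5 sits and how long the link between the two fragments has become: at 75% of the stretch of the path in which the bonds change the electronic energy at B3LYP-D3(BJ)/def2-SVP in the gas phase is 28.4 kcal/mol above the minimum at the reactant end of the path, with C6-H5 at 1.13 Å (bond order 0.77), O5-H5 at 1.63 Å (0.12), C2-C7 at 2.26 Å (0.17).

What remains is the overall form of the path, and here the blind forecast that the path would run in one stage holds: the path has a single stage.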